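How high is the barrier of the step `O=[C:5]1[CH2:3][C:1](C(F)(F)F)=[CH:8][C@@H:2](c2ccccc2)[O:7]1>>O=[C:5]=[O:7].FC(F)(F)[C:1](=[CH2:3])/[CH:8]=[CH:2]/c1ccccc1`, in which a six-membered lactone gives up carbon dioxide?

C5 is the carbonyl carbon of the lactone: it bears the exocyclic oxygen and is bonded to the ring oxygen O7 and to the methylene carbon C3. C3 is bonded to C1, which carries the trifluoromethyl group and stands in a double bond to C8. C8 bears one hydrogen and is bonded to C2. C2 carries the phenyl group, one hydrogen and O7. Counting round, C5, C3, C1, C8, C2 and O7 make up a ring of six atoms, with one carbon-carbon double bond in it.

The products show what has to happen. Carbon dioxide holds C5, O7 and the exocyclic oxygen, so C5 has to part from C3 and O7 has to part from C2. C3-C5 breaks, and in the same step C2-O7 breaks. O7-C5 rises to a double bond, which gives carbon dioxide its two carbon-oxygen double bonds. The four remaining ring carbons stay in one chain, running from C3 through C1 and C8 to C2. C3-C1 rises to a double bond, and C3 becomes a methylene end with its two hydrogens. C8-C2 rises to a double bond, drawn trans. C1-C8 drops to a single bond. The trifluoromethyl group stays on C1, an inner carbon of the diene, and the phenyl group stays on C2, at its outer end. C2 is a stereocentre in the lactone and is none in the diene. Each bond that changes order joins atoms already bonded in the lactone, so the whole change runs round the ring. The question left is the height of the barrier on this path.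

Energies are electronic, at B3LYP-D3(BJ)/def2-SVP; the barrier is counted from the minimum at the reactant end of the path; each number in a solvent rests on single points at the gas-phase geometries and is set against the gas phase; 0.5 kcal/mol or less counts as about the same.

The calculation finds for this step a barrier of 33.2 kcal/mol in the gas phase.

The conductor-like model lowers the barrier by 3.6 kcal/mol in acetonitrile and lowers it by 1.7 kcal/mol in toluene.

SMD lowers the barrier by 2.7 kcal/mol in acetonitrile and lowers it by 1.2 kcal/mol in toluene.

For acetonitrile SMD leaves the barrier 0.9 kcal/mol above the conductor-like model's, the larger of the two gaps between the models.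

The phenyl group stands on C2, one end of the C2-O7 bond, and the trifluoromethyl group stands on C1, next to C3.

By charge is meant the IAO charge.

The labelled atoms are, as drawn, the ring atoms of the lactone, C5, C3, C1, C8, C2 and O7, where C3-C5 and C2-O7 break, C3-C1, C8-C2 and O7-C5 rise to double bonds, and C1-C8 drops to a single bond.

The labelled atoms bear about as much charge, whatever its sign, at the transition state as at the reactant end of the path.

Of every 100 steps computed alike whose labelled atoms bear about as much charge, signs aside, at the transition state, acetonitrile in the conductor-like model lowers the barrier in 46, leaves it about the same in 36 and raises it in 18: this step is one of the 46 with the lower barrier; in SMD acetonitrile lowers this step's barrier. With the geometries unchanged, a better level, ωB97M-V/def2-TZVP, gives this step a gas-phase barrier of 41.2 kcal/mol.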